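`C=CC[N+:3](=[CH2:1])[O-:2].C[C:4]#[C:7]C(F)(F)F`

The forecaster thought at once of a cycloaddition in which a three-atom unit adds across a triple bond. The structures as drawn allow that reading. One molecule carries a methylene carbon C1 doubly bonded to a positively charged nitrogen N3, which in turn bears a negatively charged oxygen O2 and an allyl group. The other molecule is an alkyne with a methyl group on C4 and a trifluoromethyl group on C7. In the product C1-C4 forms and O2-C7 forms, and a five-membered ring results. To fix the names, partner A is `C=CC[N+:3](=[CH2:1])[O-:2]`, which bears C1, O2 and N3, and partner B is `C[C:4]#[C:7]C(F)(F)F`, which bears C4 and C7.

How would the two new bonds share the work? The forecaster reasoned that the trifluoromethyl group should polarise the alkyne and make C7 its electrophilic end, but was probably mistaken, as that group usually makes the far carbon, here C4, the electrophilic one. It thought that the nucleophilic character of the other molecule should sit mainly on O2. The forecaster concluded that the oxygen end would pair most strongly with C7, so that O2-C7 should be the shorter of the two partial bonds and C1-C4 the longer one.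

How high would the climb be? The forecaster argued that an alkyne should react somewhat less readily than an alkene because the triple bond has to bend. It reasoned that the trifluoromethyl group should narrow the frontier gap and that a methylene end bearing only hydrogens should offer little resistance. The forecaster assumed that the complex of the two molecules would lie below the separated pair, so that counting from it should add to the barrier.

Where on the path would the saddle point lie? The forecaster judged that the partial bond lengths it pictured should place the transition state in the central range.

Now the geometry of the optimised saddle point, where the reacting atoms form a ring of five atoms. On the carbon-carbon side the calculation finds C1-C4 at 2.20 Å at the transition state. For this distance, the forecast of 2.30 Å for C1-C4 came out 0.10 Å too long, which counts as a hit.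

The carbon-oxygen side comes next, and the optimised structure has O2-C7 at 2.11 Å. The forecast of 2.05 Å for O2-C7 came out 0.06 Å too short, which counts as a hit.

What does the climb cost? A convention is needed for that: energies are given in electronic energy at ωB97M-V/def2-TZVP//B3LYP-D3(BJ)/def2-SVP in the gas phase, unless something else is named, and a barrier is counted from the complex of the two partners. The geometry was kept fixed while several functionals were tried, and with the saddle point and the minima on both sides kept as optimised at B3LYP-D3(BJ)/def2-SVP, the barrier in electronic energy above the complex of the two partners in the gas phase comes to 12.3 kcal/mol at B3LYP-D3(BJ)/def2-SVP, 10.5 kcal/mol at PBE0-D3(BJ)/def2-SVP, 12.7 kcal/mol at PBE0-D3(BJ)/def2-TZVP, 16.1 kcal/mol at ωB97X-D/6-311+G(d,p) and 15.4 kcal/mol at ωB97M-V/def2-TZVP. Regarding the height, the blind forecast of 19.0 kcal/mol for the barrier in electronic energy above the complex of the two partners at ωB97M-V/def2-TZVP//B3LYP-D3(BJ)/def2-SVP in the gas phase came out 3.6 kcal/mol too high.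

The remaining question is how far the bonding has come at the saddle point. For the terms, by bond order is meant the Wiberg bond order in the IAO basis, by charge the IAO charge, at B3LYP-D3(BJ)/def2-SVP. In the computed bond orders, C1-C4 has made 33% of its change in bond order at the transition state, and O2-C7 has made 28% of its change in bond order. As to the place of the saddle point on the path, the blind forecast that the transition state would be central does not hold: the saddle point is early.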